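`CN(C)C(=O)c1cccc(-[n:1]2[n:4][n:2][c:6](C)[n:7]2)c1`

A benzene ring sits on N1 and a methyl group sits on C6 in the reaction `CN(C)C(=O)c1cccc(-[n:1]2[n:4][n:2][c:6](C)[n:7]2)c1>>CN(C)C(=O)c1cccc([N-:1][N+:7]#[C:6]C)c1.[N:2]#[N:4]`. The step drawn here, read from left to right, is a loss of dinitrogen from a 2,5-disubstituted tetrazole to a nitrile imine. The benzene ring also carries a dimethylamide group, meta to N1, and the amide nitrogen bears two methyl groups. The reactant `CN(C)C(=O)c1cccc(-[n:1]2[n:4][n:2][c:6](C)[n:7]2)c1` has no formal charges and contains a five-membered ring of four nitrogen atoms and one carbon atom. Going round this ring from N1, the atoms are N4, N2, C6 and N7, and N7 closes the ring back onto N1. N1 and C6 are the two substituted ring atoms, while N4, N2 and N7 bear no substituent. One path around the ring between N1 and C6 passes through N7 alone; the other passes through N4 and N2. Two ring bonds break, C6-N2 and N1-N4. C6 thereby loses its link to N2 and N1 loses its link to N4, which takes the neighbouring pair N4 and N2 out of the ring. No bond forms between atoms that are unbonded in the reactant, and the benzene ring, the dimethylamide group and the methyl group keep their connections as drawn. The pair N4 and N2 departs as dinitrogen `[N:2]#[N:4]`, with N4-N2 drawn as a triple bond. The open chain left behind is `CN(C)C(=O)c1cccc([N-:1][N+:7]#[C:6]C)c1`: C6-N7 is drawn as a triple bond, N7 bears a formal positive charge, and N1 bears a formal negative charge alongside the benzene ring. Gas phase, electronic energies, barriers from the reactant at its lowest located minimum; the geometries come from B3LYP-D3(BJ)/def2-SVP. This step's barrier reads 38.9 kcal/mol at B3LYP-D3(BJ)/def2-SVP and 46.3 kcal/mol at ωB97M-V/def2-TZVP, a move by +7.4 kcal/mol. Over 125 steps of the class, computed alike, that change has a median of +7.9 kcal/mol; its middle eight tenths run from +6.8 kcal/mol to +9.0 kcal/mol: this step lies inside that span. The barrier at B3LYP-D3(BJ)/def2-SVP with the class's median added came within 1.1 kcal/mol of the barrier at ωB97M-V/def2-TZVP in eight of ten or more of these steps: allow for as much on a next step of the class. For this step too the sum came within the allowance: 46.8 kcal/mol, 0.5 kcal/mol from its barrier at ωB97M-V/def2-TZVP.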